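Notes to self, structures up front: `Clc1ccc([C:5]#[N+:3][S-:7])cc1.C1CC1[C:4]#[CH:1]>>Clc1ccc(-[c:5]2[n:3][s:7][cH:1][c:4]2C2CC2)cc1`. The step drawn here, read from left to right, is a 1,3-dipolar cycloaddition of a nitrile sulfide to an alkyne.

Bonds to make: C5-C4 and S7-C1, two new bonds, each running between the two molecules. Bonds to break outright: none, since every atom of both reactants is still there in the product. C5-N3 and C4-C1 change as well: each is drawn as a triple bond on the left and as a ring bond on the right.

Now what sits where. In the first molecule, C5 carries a benzene ring, with chlorine on the ring carbon para to it, and is triple-bonded to N3. N3 has the formal plus charge and is bonded to S7, which has the formal minus charge and carries nothing else. The two charges cancel, so the molecule is neutral overall. In the second molecule, C4 and C1 are the two alkyne carbons: C4 carries a cyclopropyl group through one of its ring carbons, and C1 carries one hydrogen.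

Mind the pairing here, it is easy to flip: the aryl-bearing C5 joins the cyclopropyl-bearing C4, and S7 joins the hydrogen-bearing C1.

New in the product is a five-membered ring of C5, N3, S7, C1 and C4, with sulfur and nitrogen as neighbours and no formal charges left. C5 now bears the chlorophenyl group, C4 the cyclopropyl group and C1 its hydrogen. The benzene ring and the three-membered ring are drawn unchanged on both sides.

Geometries from B3LYP-D3(BJ)/def2-SVP; on them electronic energies in the gas phase, barriers from the separated molecules. From M06-2X/def2-TZVP to ωB97M-V/def2-TZVP this step's barrier goes from 14.2 kcal/mol to 11.9 kcal/mol: by -2.3 kcal/mol. That move has a median of -1.8 kcal/mol in its class (298 steps computed alike) and runs from -2.5 kcal/mol to -1.2 kcal/mol in eight of ten: this step lies inside that span. For a next step of this class computed alike: add the class's median to the barrier at M06-2X/def2-TZVP and allow for 0.7 kcal/mol: so near the sum came to the barrier at ωB97M-V/def2-TZVP in eight of ten or more of these steps. For this step too the sum came within the allowance: 12.4 kcal/mol, 0.5 kcal/mol from its barrier at ωB97M-V/def2-TZVP.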